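`O=C(C1CC1)[CH:8]=[CH2:6].C1CC1[C:3](=[O:2])[O:5][OH:9]`

Notes to self, structures first. C8 carries the ketone carbonyl, and the far side of that ketone holds a cyclopropyl ring. C6 is the bare methylene end of the double bond. In the other molecule, C3 bears a second cyclopropyl ring, O2 sits on C3 as the carbonyl oxygen, and O5 links C3 to O9, which carries H9.

The reaction as drawn: `O=C(C1CC1)[CH:8]=[CH2:6].C1CC1[C:3](=[O:2])[O:5][OH:9]>>O=C(C1CC1)[C@@H:8]1[CH2:6][O:9]1.C1CC1[C:3]([OH:2])=[O:5]`

The step drawn here, read from left to right, is an epoxidation of an alkene by a peracid (the Prilezhaev reaction).

Reading across the arrow, C6-O9 and C8-O9 form, O9-O5 breaks, the O9-H9 bond breaks and H9-O2 forms. C6-C8 drops to a single bond, C3-O2 drops to a single bond and O5-C3 rises to a double bond.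

How hard should that be? The forecaster reasoned that the acyl group pulls electron density out of the double bond. That should make C6 and C8 poorer donors toward the electrophilic oxygen than a simple alkyl-substituted alkene. The forecaster reasoned that the cyclopropyl ring on the ketone offsets a little of this and that it falls short of making the alkene a good nucleophile. The peracid was thought to be ordinary, with no extra activation. The forecaster expected the s-cis shape to nudge the barrier up through repulsion from the ketone oxygen. The forecaster expected a downhill step from trading the weak oxygen-oxygen single bond for two strong carbon-oxygen bonds, and it thought the lost conjugation would temper this slightly.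

Now the climb itself, where energies are given in electronic energy at ωB97M-V/def2-TZVP//B3LYP-D3(BJ)/def2-SVP in the gas phase and a barrier is counted from the separated molecules, unless something else is named. The calculation lands on a barrier that comes to 28.7 kcal/mol above the separated molecules, in electronic energy at ωB97M-V/def2-TZVP//B3LYP-D3(BJ)/def2-SVP in the gas phase. The blind forecast of 22.0 kcal/mol for the barrier in electronic energy above the separated molecules at ωB97M-V/def2-TZVP//B3LYP-D3(BJ)/def2-SVP in the gas phase proved 6.7 kcal/mol too low.

Next comes the method: level after level on the same structures (the saddle point and the minima on both sides, from B3LYP-D3(BJ)/def2-SVP), the barrier in electronic energy above the separated molecules in the gas phase reads 16.6 kcal/mol at B3LYP-D3(BJ)/def2-SVP, 30.8 kcal/mol at M06-2X/6-311+G(d,p), 25.7 kcal/mol at ωB97X-D/6-311+G(d,p) and 28.7 kcal/mol at ωB97M-V/def2-TZVP. Against the geometry's own level, from B3LYP-D3(BJ)/def2-SVP to M06-2X/6-311+G(d,p)//B3LYP-D3(BJ)/def2-SVP the barrier, counted from the separated molecules, rises by 14.2 kcal/mol; both barriers are in electronic energy in the gas phase. Same comparison for the remaining functional: from B3LYP-D3(BJ)/def2-SVP to ωB97X-D/6-311+G(d,p)//B3LYP-D3(BJ)/def2-SVP the barrier, counted from the separated molecules, rises by 9.1 kcal/mol; both barriers are in electronic energy in the gas phase.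

Last, where the step leads. The calculation finds a reaction energy that comes to -48.5 kcal/mol between the separate, relaxed molecules of the two sides, in electronic energy at ωB97M-V/def2-TZVP//B3LYP-D3(BJ)/def2-SVP in the gas phase. The blind forecast of -52.0 kcal/mol for the reaction energy in electronic energy between the separate, relaxed molecules of the two sides at ωB97M-V/def2-TZVP//B3LYP-D3(BJ)/def2-SVP in the gas phase proved 3.5 kcal/mol too low. The path shows a reaction energy that comes to -50.5 kcal/mol between the minima at the two ends of the path, in electronic energy at ωB97M-V/def2-TZVP//B3LYP-D3(BJ)/def2-SVP in the gas phase. It carries a reaction energy that comes to -49.2 kcal/mol between the minima at the two ends of the path, in electronic energy at B3LYP-D3(BJ)/def2-SVP in the gas phase.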